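`CCC[C:5]1=[C:3](C(F)(F)F)[C@H:9]2CC[C@@H:4]1[C:8]2=[O:7]`

Both reactions start from the same bridged skeleton and end in the same way. The skeleton holds a six-membered ring bridged by a single carbonyl carbon. The ketone carbon C8 spans C4 and C9, a trifluoromethyl group sits on C3, and the ring's one double bond is C3-C5. The propyl case serves as the drawn example: `CCC[C:5]1=[C:3](C(F)(F)F)[C@H:9]2CC[C@@H:4]1[C:8]2=[O:7]>>CCC[C:5]1=[CH:4]CC[CH:9]=[C:3]1C(F)(F)F.[C-:8]#[O+:7]`. Both C9-C8 and C4-C8 break, and C8 leaves with O7 as carbon monoxide. In the drawing, C3-C5 drops to a single bond, C9-C3 rises to a double bond, C5-C4 rises to a double bond, and C8-O7 rises to a triple bond.

One group differs. The propyl group on C5 gives way to an ethoxycarbonyl group, as in `CCOC(=O)[C:5]1=[C:3](C(F)(F)F)[C@H:9]2CC[C@@H:4]1[C:8]2=[O:7]`. C5 itself has no breaking bond, yet it is joined to C4, one end of a breaking bond, and it stands in both C3-C5 and C5-C4, whose drawn orders change. What does this exchange do to the barrier? How long are the two breaking bonds at the transition state, and where does the step end?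

Energies need a common frame: the level is ωB97M-V/def2-TZVP//B3LYP-D3(BJ)/def2-SVP in the gas phase, the energies are given in electronic energy and a barrier is counted from the reactant at its lowest located minimum, unless something else is named. Going from the propyl member to the ethoxycarbonyl member lowers the barrier in electronic energy above the reactant at its lowest located minimum at ωB97M-V/def2-TZVP//B3LYP-D3(BJ)/def2-SVP in the gas phase by 3.6 kcal/mol, from 38.6 kcal/mol to 35.0 kcal/mol.

The transition states are now the place to look. The exchanged group stands on the neighbour of C4. The bond to take up next is C4-C8. For this bond, C4-C8 at the transition state of the propyl member, 2.14 Å, is longer than that bond at the transition state of the ethoxycarbonyl member, 2.05 Å. The other breaking bond, C9-C8, ends at C9, two bonds away from C5 by way of C3. In the calculation, C9-C8 at the transition state of the propyl member, 2.07 Å, is shorter than that bond at the transition state of the ethoxycarbonyl member, 2.17 Å.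

How far has each bond come? That question needs a measure of bond change, and by bond order is meant the Wiberg bond order in the IAO basis, at B3LYP-D3(BJ)/def2-SVP. For the propyl member, at the transition state of the propyl member, C4-C8 and C9-C8 are about equally far along. Across the pair, the two members are about the same in the mean share of their change in bond order that the two breaking bonds have made and the synchronicity, all at the transition state. On the position of the saddle point along the path, the transition state is central in both members.

The step ends in a substituted diene and carbon monoxide, and for these ends of the path the reaction energy in electronic energy between the separate, relaxed molecules of the two sides at ωB97M-V/def2-TZVP//B3LYP-D3(BJ)/def2-SVP in the gas phase for the propyl member, 8.9 kcal/mol, is higher than that for the ethoxycarbonyl member, 5.8 kcal/mol.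

And does the barrier go along with a bond length at the transition state?

In this pair the lower barrier in electronic energy above the reactant at its lowest located minimum at ωB97M-V/def2-TZVP//B3LYP-D3(BJ)/def2-SVP in the gas phase goes with the shorter C4-C8 distance at the transition state.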